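How high is the barrier of the step `Fc1cc(F)cc([C:7]2=[CH:9][CH:2]=[CH:6][C@@H:5]2[SiH3:8])c1>>Fc1cc(F)cc([C@@:7]2([SiH3:8])[CH:9]=[CH:2][CH:6]=[CH:5]2)c1`, and what does that number depend on here?

The reactant is built on a five-membered carbon ring. C5 is its saturated carbon and carries the silyl group and one hydrogen. C7, a ring neighbour of C5, carries the difluorophenyl ring and has a double bond to C9. C6, the other neighbour of C5, has a double bond to C2. On the way to the product, Si8-C7 forms and Si8-C5 breaks. C5-C6 rises to a double bond and C9-C2 rises to a double bond. C7-C9 drops to a single bond and C2-C6 drops to a single bond. C7 then bears both the silyl group and the difluorophenyl ring.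

As drawn, from left to right, this step is a [1,5]-sigmatropic shift of a silyl group around a cyclopentadiene ring.

The forecaster pictured a bridging saddle point with the silicon partly bonded to C5 and C7 at once. It reasoned that a large and polarizable silicon would span the two carbons with ease. It expected the bond being broken to be relatively weak. The forecaster judged that the shift should be far easier than the corresponding hydrogen shift. The forecaster reasoned that the difluorophenyl ring would lose its conjugation with the diene once C7 became saturated. It expected the silyl group to end on a quaternary centre with little compensating stabilization. The forecaster concluded that the product should lie above the reactant. It thought this imbalance would raise the barrier only moderately.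

For the energies that follow, energies are given in electronic energy at ωB97M-V/def2-TZVP//B3LYP-D3(BJ)/def2-SVP in the gas phase, unless something else is named, and a barrier is counted from the reactant at its lowest located minimum. The calculation gives a 14.6 kcal/mol barrier in electronic energy above the reactant at its lowest located minimum at ωB97M-V/def2-TZVP//B3LYP-D3(BJ)/def2-SVP in the gas phase. The blind forecast of 15.0 kcal/mol for the barrier in electronic energy above the reactant at its lowest located minimum at ωB97M-V/def2-TZVP//B3LYP-D3(BJ)/def2-SVP in the gas phase came out 0.4 kcal/mol too high, which counts as a hit.

A barrier also needs a starting point. The minimum at the reactant end of the path offers one of its own, and from it the saddle point stands at a 14.6 kcal/mol barrier in electronic energy above the minimum at the reactant end of the path at ωB97M-V/def2-TZVP//B3LYP-D3(BJ)/def2-SVP in the gas phase.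

The same geometries can be read at other levels. On the geometries optimised at B3LYP-D3(BJ)/def2-SVP, the saddle point's and those of the minima on both sides, the barrier in electronic energy above the reactant at its lowest located minimum in the gas phase comes to 17.2 kcal/mol at B3LYP-D3(BJ)/def2-SVP, 14.5 kcal/mol at M06-2X/6-311+G(d,p), 14.7 kcal/mol at PBE0-D3(BJ)/def2-SVP, 14.1 kcal/mol at PBE0-D3(BJ)/def2-TZVP and 14.6 kcal/mol at ωB97M-V/def2-TZVP. Each of these can also be set against the level of the geometry itself. The first comparison is this: in electronic energy in the gas phase, the change from B3LYP-D3(BJ)/def2-SVP to M06-2X/6-311+G(d,p)//B3LYP-D3(BJ)/def2-SVP lowers the barrier, counted from the reactant at its lowest located minimum, by 2.7 kcal/mol. In the same way, in electronic energy in the gas phase, the change from B3LYP-D3(BJ)/def2-SVP to PBE0-D3(BJ)/def2-SVP//B3LYP-D3(BJ)/def2-SVP lowers the barrier, counted from the reactant at its lowest located minimum, by 2.5 kcal/mol. The third comparison closes the series: in electronic energy in the gas phase, the change from B3LYP-D3(BJ)/def2-SVP to PBE0-D3(BJ)/def2-TZVP//B3LYP-D3(BJ)/def2-SVP lowers the barrier, counted from the reactant at its lowest located minimum, by 3.1 kcal/mol.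

Solvent models come last. Going from the gas phase to a conductor-like polarizable continuum model of acetonitrile at B3LYP-D3(BJ)/def2-SVP, in electronic energy, moves the barrier, counted from the reactant at its lowest located minimum, by 0.1 kcal/mol, which counts as about the same, and going from the gas phase to the SMD (solvation model based on density) continuum model of acetonitrile at B3LYP-D3(BJ)/def2-SVP, in electronic energy, moves the barrier, counted from the reactant at its lowest located minimum, by 0.2 kcal/mol, which counts as about the same. The second solvent comes next: going from the gas phase to a conductor-like polarizable continuum model of toluene at B3LYP-D3(BJ)/def2-SVP, in electronic energy, moves the barrier, counted from the reactant at its lowest located minimum, by 0.0 kcal/mol, which counts as about the same, and going from the gas phase to the SMD (solvation model based on density) continuum model of toluene at B3LYP-D3(BJ)/def2-SVP, in electronic energy, moves the barrier, counted from the reactant at its lowest located minimum, by 0.2 kcal/mol, which counts as about the same.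

The step ends at a 5.4 kcal/mol reaction energy in electronic energy between the minima at the two ends of the path at ωB97M-V/def2-TZVP//B3LYP-D3(BJ)/def2-SVP in the gas phase. The path also has a 7.6 kcal/mol reaction energy in electronic energy between the minima at the two ends of the path at B3LYP-D3(BJ)/def2-SVP in the gas phase. The two sides show a 5.4 kcal/mol reaction energy in electronic energy between the separate, relaxed molecules of the two sides at ωB97M-V/def2-TZVP//B3LYP-D3(BJ)/def2-SVP in the gas phase. The blind forecast of 4.0 kcal/mol for the reaction energy in electronic energy between the separate, relaxed molecules of the two sides at ωB97M-V/def2-TZVP//B3LYP-D3(BJ)/def2-SVP in the gas phase came out 1.4 kcal/mol too low, which counts as a hit.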